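`NC(=O)[c:4]1[c:7]([O:1][CH2:5][CH:10]=[CH2:2])cc[cH:6][cH:3]1`

Two bonds carry this rearrangement: C4-C2 forms and O1-C5 breaks. The starting material is the allyl aryl ether `C=CCOc1ccccc1C(N)=O`, and with its labels it reads `NC(=O)[c:4]1[c:7]([O:1][CH2:5][CH:10]=[CH2:2])cc[cH:6][cH:3]1`. O1 sits on the ring carbon C7, and next to C7 stands C4, the ring carbon that already bears the carboxamide group. The allyl chain runs from O1 through C5 and C10 out to the terminal carbon C2. For C2 to reach C4, the chain has to turn round: the end that was free becomes attached, and the end that was on oxygen becomes the new terminal alkene carbon.

The remaining changes can be read from the drawn product `NC(=O)[C@:4]1([CH2:2][CH:10]=[CH2:5])[C:7](=[O:1])C=C[CH:6]=[CH:3]1`. C7-O1 rises to a double bond, giving a ketone. C5-C10 rises to a double bond, while C10-C2 drops to a single bond. C4 now carries four carbon substituents, among them the allyl group and the carboxamide group, and it has no hydrogen to give up. The benzene ring is gone, and a cyclohexadienone stands in its place.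

At the saddle point, six of the eight labelled atoms form a ring, in a boat shape, and a bond that changes lies outside that ring. This saddle point and the minima on both sides were optimised at B3LYP-D3(BJ)/def2-SVP in the gas phase; the other levels are single points on those structures.

How high is the barrier for giving up the benzene ring in this way? By how much does the number differ when another level is named next to it? As for conventions, energies are given in electronic energy at B3LYP-D3(BJ)/def2-SVP in the gas phase, unless something else is named, and a barrier is counted from the reactant at its lowest located minimum.

The shifts come before the barriers themselves. Starting with the level that keeps the B3LYP name, going from B3LYP-D3(BJ)/def2-SVP to B3LYP/6-31G(d)//B3LYP-D3(BJ)/def2-SVP, in electronic energy in the gas phase, raises the barrier, counted from the reactant at its lowest located minimum, by 5.0 kcal/mol. With the triple-zeta basis set, going from B3LYP-D3(BJ)/def2-SVP to B3LYP-D3(BJ)/def2-TZVP//B3LYP-D3(BJ)/def2-SVP, in electronic energy in the gas phase, moves the barrier, counted from the reactant at its lowest located minimum, by 0.8 kcal/mol, which counts as about the same. For the next level in the row, going from B3LYP-D3(BJ)/def2-SVP to PBE0-D3(BJ)/def2-TZVP//B3LYP-D3(BJ)/def2-SVP, in electronic energy in the gas phase, raises the barrier, counted from the reactant at its lowest located minimum, by 3.8 kcal/mol. For the remaining one, going from B3LYP-D3(BJ)/def2-SVP to ωB97M-V/def2-TZVP//B3LYP-D3(BJ)/def2-SVP, in electronic energy in the gas phase, raises the barrier, counted from the reactant at its lowest located minimum, by 8.2 kcal/mol.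

Now the barriers, in the same order of levels: with the saddle point and the minima on both sides kept as optimised at B3LYP-D3(BJ)/def2-SVP, the barrier in electronic energy above the reactant at its lowest located minimum in the gas phase comes to 31.6 kcal/mol at B3LYP-D3(BJ)/def2-SVP, 36.6 kcal/mol at B3LYP/6-31G(d), 30.8 kcal/mol at B3LYP-D3(BJ)/def2-TZVP, 35.4 kcal/mol at PBE0-D3(BJ)/def2-TZVP and 39.8 kcal/mol at ωB97M-V/def2-TZVP.

What does the product cost relative to the ether? At the geometry's own level the calculation finds a 10.7 kcal/mol reaction energy in electronic energy between the separate, relaxed molecules of the two sides at B3LYP-D3(BJ)/def2-SVP in the gas phase. The single points then give a 14.1 kcal/mol reaction energy in electronic energy between the separate, relaxed molecules of the two sides at B3LYP/6-31G(d)//B3LYP-D3(BJ)/def2-SVP in the gas phase and a 10.6 kcal/mol reaction energy in electronic energy between the separate, relaxed molecules of the two sides at B3LYP-D3(BJ)/def2-TZVP//B3LYP-D3(BJ)/def2-SVP in the gas phase. The two other levels yield a 10.8 kcal/mol reaction energy in electronic energy between the separate, relaxed molecules of the two sides at PBE0-D3(BJ)/def2-TZVP//B3LYP-D3(BJ)/def2-SVP in the gas phase and a 9.2 kcal/mol reaction energy in electronic energy between the separate, relaxed molecules of the two sides at ωB97M-V/def2-TZVP//B3LYP-D3(BJ)/def2-SVP in the gas phase.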